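What becomes of the reaction energy of a step in which two molecules join into one, and how far is it corrected?

Start with the groups on the reacting atoms, as drawn: `C[C:9]#[N+:4][CH2-:7].CCN(C)[C:8]#[N:2]>>CCN(C)[C:8]1=[N:2][CH2:7][N:4]=[C:9]1C`. As drawn, from left to right, this step is a 1,3-dipolar cycloaddition of a nitrile ylide to a cyano group.

On the left stand two separate molecules. The ylide, `[CH2-:7][N+:4]#[C:9]C`, has three reacting atoms in a row: C9, N4 and C7. A methyl group sits on C9, and the ylide's triple bond starts at that carbon. N4 carries a formal positive charge. C7, a methylene end, carries a formal negative charge. In the cyano compound, `CCN(C)[C:8]#[N:2]`, C8 is the cyano carbon and N2 the cyano nitrogen. C8 carries an amino nitrogen with one methyl and one ethyl group, and N2 is the terminal atom.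

On the right stands one molecule, `CCN(C)[C:8]1=[N:2][CH2:7][N:4]=[C:9]1C`, with a ring of five atoms. Two bonds are new in it: C9-C8 forms between the methyl-bearing carbon of the ylide and the cyano carbon, and C7-N2 forms between the methylene end and the cyano nitrogen. Nothing is cut apart. C8-N2, triple on the left, is drawn double on the right, and the ylide's triple bond is drawn double as well. The product is drawn with no formal charges.

Each reaction energy is the difference between the separate, relaxed molecules of the two sides: what the product side has, less what the reactant side has; in this class two molecules become one; everything here is at B3LYP-D3(BJ)/def2-SVP in the gas phase, the geometries and harmonic frequencies too; free energies are for ideal gases at 298.15 K, each species at 1 atm. In electronic energy the reaction energy is -69.0 kcal/mol, in free energy -48.9 kcal/mol: this step's correction comes to +20.1 kcal/mol. By itself the entropy term is +16.1 kcal/mol: of two molecules' translation and rotation only one molecule's is left in the product; the rest of the correction, +4.0 kcal/mol, is zero-point energy and thermal enthalpy. Across all classes, over 22,021 computed steps in which two molecules become one (none larger than 28 non-hydrogen atoms), the correction has a median of +18.1 kcal/mol, and four in five lie between +16.1 kcal/mol and +19.7 kcal/mol; without a class to go by, the estimate is the electronic reaction energy plus 18.1 kcal/mol, give or take 2.0 kcal/mol. The margin is too narrow for some kinds of joining, though, whose correction is only about 15 kcal/mol. In this class by itself 39 steps are counted: a median correction of +18.8 kcal/mol, with four in five from +18.3 kcal/mol to +19.8 kcal/mol; the step told here stands over that range. With the class known, add 18.8 kcal/mol to a further step's electronic reaction energy to get the one in free energy, with a margin of 1.0 kcal/mol, that range's farthest reach from its median; what the margin covers is the correction's spread, not the error of a reaction energy. Here the rule by the count of molecules yields -50.9 kcal/mol and the calculation -48.9 kcal/mol: a gap of 2.0 kcal/mol, inside that rule's margin of 2.0 kcal/mol. The class's rule, worked likewise: -69.0 kcal/mol plus 18.8 kcal/mol gives -50.2 kcal/mol, 1.3 kcal/mol from the computed -48.9 kcal/mol, outside the class's margin of 1.0 kcal/mol; here the class's rule comes nearer.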